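The forecaster saw the drawn structures, the list of bonds that change, and the kind of energy that was asked for. It saw no computed energy, length or bond order. The reactant is `[H]/N=C(\C)C/N=C\O`, an open chain in which two carbon-nitrogen double bonds are joined through one methylene group. The product is `CC12CN1C(O)N2`, where a three-membered ring and a four-membered ring share an edge. With labels, the step reads `[H]/[N:7]=[C:8](\C)C/[N:9]=[CH:2]\O>>C[C:8]12C[N:9]1[CH:2](O)[NH:7]2`.

What must happen can be read from the drawings. C2-N7 forms and C8-N9 forms. C8-N7 drops to a single bond, and C2-N9 drops to a single bond as well. C2 bears the hydroxy group and C8 bears the methyl group.

Where on the path would the saddle point lie? The forecaster reasoned that two imine double bonds are traded for single bonds in a small fused bicycle. It expected the step to cost energy, so the transition state should lie toward the product side.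

How long would each new bond be there? The forecaster judged C2 to be the more electrophilic carbon and N7 the better nucleophile. It reasoned that joining N7 to C2 through the methylene bridge asks for a comfortable geometry, so this contact should be the shorter one. The forecaster thought that C8-N9 has to pinch the angle at the methylene carbon to close the three-membered ring, so it should stay long.

How high would the barrier be? The forecaster argued that nothing in the product pays for the lost double bonds, so the climb should exceed that of a simple polar ring closure.

Now the optimised saddle point, which has a single imaginary frequency of 268i cm-1. For the bond that closes the small ring it shows a C8-N9 distance of 2.10 Å at the transition state, against a C8-N9 distance of 1.49 Å at the product end of the path. On this distance, the blind forecast of 2.15 Å for C8-N9 at the transition state was 0.05 Å too long, which counts as a hit.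

The other new bond stands at a C2-N7 distance of 1.54 Å, and the path ends with a C2-N7 distance of 1.48 Å at the product end of the path. The blind forecast of 1.75 Å for C2-N7 at the transition state was 0.21 Å too long.

How far have the two bonds come? Here bond orders are Wiberg bond orders in the IAO basis and charges are IAO charges, at B3LYP-D3(BJ)/def2-SVP. By this count C8-N9 has made 40% of its change in bond order at the transition state, while C2-N7 has made 85% of its change in bond order. In addition, on average the two forming bonds stand at 63% of their change in bond order. As to the place of the saddle point, the blind forecast that the transition state would be late holds: this is a late transition state.

What remains is the height. For what follows, energies are given in electronic energy at ωB97M-V/def2-TZVP//B3LYP-D3(BJ)/def2-SVP in the gas phase, unless something else is named, and a barrier is counted from the minimum at the reactant end of the path. The product side gives a reaction energy of 33.9 kcal/mol in electronic energy between the minima at the two ends of the path at ωB97M-V/def2-TZVP//B3LYP-D3(BJ)/def2-SVP in the gas phase. Two other functionals come in beforehand: one calculation has a barrier of 61.6 kcal/mol in electronic energy above the minimum at the reactant end of the path at B3LYP-D3(BJ)/def2-SVP in the gas phase. Another has a barrier of 60.3 kcal/mol in electronic energy above the minimum at the reactant end of the path at M06-2X/def2-TZVP//B3LYP-D3(BJ)/def2-SVP in the gas phase. The third functional yields a barrier of 58.4 kcal/mol in electronic energy above the minimum at the reactant end of the path at ωB97M-V/def2-TZVP//B3LYP-D3(BJ)/def2-SVP in the gas phase. Regarding that climb, the blind forecast of 55.0 kcal/mol for the barrier in electronic energy above the minimum at the reactant end of the path at ωB97M-V/def2-TZVP//B3LYP-D3(BJ)/def2-SVP in the gas phase was 3.4 kcal/mol too low.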